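`CC(C)C[C@@:6]1([O:5]C)[N:7]=[N:4]1`

Two groups sit on the ring carbon C6 of the reactant `CC(C)C[C@@:6]1([O:5]C)[N:7]=[N:4]1`: a methoxy group, joined through O5, and an isobutyl group, joined through its methylene carbon. The remaining two bonds of C6 go to the nitrogen atoms N7 and N4, and these nitrogens are joined to each other by a double bond, which closes a three-membered ring. Neither nitrogen carries a substituent or a hydrogen, and C6 carries no hydrogen. The reaction as drawn is `CC(C)C[C@@:6]1([O:5]C)[N:7]=[N:4]1>>CC(C)C[C:6][O:5]C.[N:7]#[N:4]`. The step drawn here, read from left to right, is a loss of dinitrogen from a diazirine to a carbene.

One neutral molecule stands on the left of the arrow and two neutral molecules stand on the right, and no formal charge appears in any of the three structures. Two bonds break, C6-N7 and C6-N4, and these are the two ring bonds that meet at the carbon. No bond forms between atoms that were previously unbonded. The bond N7-N4 remains and rises to a triple bond. O5-C6 is drawn as a single bond on both sides of the arrow, and O5 keeps its methyl group. O5 is directly bonded to the atom at which both breaking bonds meet. The methylene carbon also stays attached to C6, and the branch beyond it, a methine carbon with two methyl groups, is drawn unchanged. No hydrogen changes its position, and all twelve hydrogens of the reactant stand in the organic product. New in the products are two separate molecules: dinitrogen `[N:7]#[N:4]`, in which N7 and N4 bear nothing but their triple bond, and the carbene `C[O:5][C:6]CC(C)C`, in which C6 bears two bonds, one to O5 and one to the methylene carbon.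

Both barriers count from the reactant at its lowest located minimum, at B3LYP-D3(BJ)/def2-SVP, with geometries and harmonic frequencies of that level, as an ideal gas at 298.15 K and 1 atm; in this class one molecule passes through the saddle point. From electronic to Gibbs free energy a barrier adds three changes: zero-point energy, thermal enthalpy, and entropy times minus the temperature. In electronic energy 28.1 kcal/mol, in free energy 26.8 kcal/mol: this reaction's correction comes to -1.3 kcal/mol. 53 reactions of the class are counted: their median correction is -2.1 kcal/mol, and four of five run from -2.8 kcal/mol to -1.3 kcal/mol; here it lies at the upper end of that range. For a further reaction of the class: its electronic barrier less 2.1 kcal/mol, margin 0.8 kcal/mol: enough in at least four of five counted reactions. Here: 28.1 kcal/mol less 2.1 kcal/mol leaves 26.0 kcal/mol, against 26.8 kcal/mol computed: 0.8 kcal/mol apart, inside the margin.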